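The structures, for later reference: `C=CC[N:3]=[N+:8]=[N-:4].c1cc(C[C:9]#[CH:2])co1>>C=CC[n:3]1[n:8][n:4][cH:2][c:9]1Cc1ccoc1`.

The forecaster thought at once that both substituents would be only weak perturbers of the reacting ends. As drawn, from left to right, this step is a 1,3-dipolar cycloaddition of an azide to an alkyne. Partner A is `C=CC[N:3]=[N+:8]=[N-:4]`, which bears N3, N4 and N8, and partner B is `[CH:2]#[C:9]Cc1ccoc1`, which bears C2 and C9.

Reading the drawing: in partner A the allyl group is bonded to N3, N8 stands in the middle of the chain and N4 is the terminal nitrogen. In partner B, C2 is the terminal alkyne carbon with its hydrogen, and C9 carries a methylene that leads to the furan ring. Two bonds form, N3-C9 and N4-C2, and the product has a new ring of five atoms: N3, N8, N4, C2 and C9. The allyl group and the furylmethyl group end up on neighbouring ring atoms.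

The forecaster assumed that the methylene would insulate the furan ring from the reaction. It reasoned that the pair should therefore behave much like a parent azide and alkyne. The forecaster argued that the alkyne would have to bend. It expected the azide to lose its linear arrangement, and it judged that both demands would go into the barrier. The forecaster thought that placing the two substituted termini next to each other would add slightly to that barrier.

For the geometry, the forecaster mistook N4 for the more nucleophilic end of the azide, which is in fact the substituted nitrogen N3. It reasoned that C2 would be the more accessible end of the triple bond. It expected N4-C2 to be the shorter and more advanced bond for those reasons. It expected N3-C9 between the two substituted atoms to trail. The forecaster judged that both forming bonds would still be stretched at the saddle point. It also pictured the two fragments as clearly bent toward the ring. It concluded that the transition state should be central.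

Now the calculation, geometry to begin with. The optimised saddle point has an N4-C2 distance of 2.14 Å at the transition state. The forecast of 2.15 Å for N4-C2 came out 0.01 Å too long, which counts as a hit. For the bond between the two substituted atoms, the same structure has an N3-C9 distance of 2.21 Å. The forecast of 2.30 Å for N3-C9 came out 0.09 Å too long, which counts as a hit. In the finished ring the calculation has an N3-C9 distance of 1.36 Å at the product end of the path and an N4-C2 distance of 1.36 Å.

A note on conventions for what comes next: charges are IAO charges and bond orders are Wiberg bond orders in the IAO basis, at B3LYP-D3(BJ)/def2-SVP. How far have the forming bonds come? The saddle point carries an N4-C2 bond order of 0.32 at the transition state and an N3-C9 bond order of 0.26. N4-C2 has covered 24% of the way to its product bond order, and N3-C9 has covered 20% of the way to its product bond order. On average the two forming bonds stand at 22% of their change in bond order. At the transition state, N4-C2 and N3-C9 are about equally far along, and the calculation puts on this a synchronicity of 0.93 at the transition state. Along the azide chain and the triple bond the same structure has an N3-N8 bond order of 1.47 at the transition state, an N8-N4 bond order of 2.08 and a C9-C2 bond order of 2.54. The blind forecast that the transition state would be central does not hold: the saddle point is early. Along the path the bonds change in one stage.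

Now the orbitals of the separate partners. The computed values include the HOMO of partner B at -6.3 eV at B3LYP-D3(BJ)/def2-SVP and the LUMO of partner A at -0.8 eV at B3LYP-D3(BJ)/def2-SVP. The opposite pairing has the HOMO of partner A at -7.1 eV at B3LYP-D3(BJ)/def2-SVP and the LUMO of partner B at 0.2 eV at B3LYP-D3(BJ)/def2-SVP. The gap from the HOMO of partner B to the LUMO of partner A at B3LYP-D3(BJ)/def2-SVP, 5.5 eV, is smaller than the gap from the HOMO of partner A to the LUMO of partner B at B3LYP-D3(BJ)/def2-SVP, 7.3 eV. Charge does move between the two partners: partner B has given up 0.03 e of charge at the transition state, and partner A has taken up 0.03 e of charge at the transition state. Atom by atom, the azide shows -0.30 e on N3 at the reactant end of the path beside -0.22 e on N3 at the transition state. Its other end shows -0.19 e on N4 at the reactant end of the path beside -0.17 e on N4 at the transition state.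

Last, the energies. The level is ωB97M-V/def2-TZVP//B3LYP-D3(BJ)/def2-SVP in the gas phase, the energies are given in electronic energy and a barrier is counted from the separated molecules, unless something else is named. For the whole step the calculation has a -77.3 kcal/mol reaction energy between the separate, relaxed molecules of the two sides, in electronic energy at ωB97M-V/def2-TZVP//B3LYP-D3(BJ)/def2-SVP in the gas phase. The climb to the saddle point is a barrier that comes to 17.7 kcal/mol above the separated molecules, in electronic energy at ωB97M-V/def2-TZVP//B3LYP-D3(BJ)/def2-SVP in the gas phase. The blind forecast of 27.0 kcal/mol for the barrier in electronic energy above the separated molecules at ωB97M-V/def2-TZVP//B3LYP-D3(BJ)/def2-SVP in the gas phase came out 9.3 kcal/mol too high.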